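How high is the barrier when this azide meets this alkyne, and what does the transition state look like?

Faced with `Fc1ccc([N:4]=[N+:1]=[N-:9])cc1.CC(C)[C:6]#[C:2]C>>CC(C)[c:6]1[n:4](-c2ccc(F)cc2)[n:1][n:9][c:2]1C`, the forecaster reasoned that this alkyne carried no activating group and that neither of its frontier orbitals would be well matched to the azide.

As drawn, from left to right, this step is a 1,3-dipolar cycloaddition of an azide to an alkyne.

Let us read the drawing slowly, atom by atom. Partner A is `[N-:9]=[N+:1]=[N:4]c1ccc(F)cc1`, which bears N1, N4 and N9, and partner B is `C[C:2]#[C:6]C(C)C`, which bears C2 and C6. In the azide, N4 carries the fluorophenyl ring, N1 stands in the middle of the chain and N9 is its free end. In the alkyne, C6 carries the isopropyl group and C2 carries the methyl group. Two bonds form, N4-C6 and N9-C2, and they close a ring of five atoms: N4, N1, N9, C2 and C6.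

Now follow the reasoning on the barrier. The forecaster judged that the fluorine at the para position would change little. It thought that the aryl group on N4 would give some stabilisation of the dipole. The forecaster expected the isopropyl group on C6 to cost something near N4. The alkyne should pay a further price for bending toward the ring. From these points the forecaster concluded what the barrier above the complex should be.

The next thing to picture is the pair of forming bonds. The forecaster expected N9-C2 to be the shorter of the two at the transition state, because it mistook N9 for the more nucleophilic end, which in an azide is the substituted nitrogen, N4, and because C2 was the easier carbon to reach. The forecaster pictured both bonds as still stretched at that point. It judged that the transition state would lie between reactant and product and that it would be central.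

Now we can turn to the calculation and take each item in turn. Unless something else is named, barriers are counted from the complex of the two partners and given in electronic energy, in the gas phase, at ωB97M-V/def2-TZVP//B3LYP-D3(BJ)/def2-SVP. The transition state carries a single imaginary frequency of 358i cm-1, and the path has a single stage.

Look at the bond to the isopropyl carbon. The optimised structure has N4-C6 measuring 2.31 Å at the transition state. The forecast of 2.30 Å for N4-C6 proved 0.01 Å too short, which counts as a hit.

At the free end of the azide, the computed geometry has N9-C2 measuring 2.08 Å. The forecast of 2.20 Å for N9-C2 proved 0.12 Å too long, which counts as a hit. The finished ring has N4-C6 measuring 1.37 Å at the product end of the path and N9-C2 measuring 1.37 Å.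

Now for what the step costs. Each molecule has to change its shape to reach the transition state. It takes 20.1 kcal/mol of electronic energy to distort partner A into its transition-state shape at B3LYP-D3(BJ)/def2-SVP in the gas phase and 10.5 kcal/mol of electronic energy to distort partner B into its transition-state shape at B3LYP-D3(BJ)/def2-SVP in the gas phase. For the whole balance, the 20.1 kcal/mol of electronic energy to distort partner A, the 10.5 kcal/mol of electronic energy to distort partner B and the electronic interaction energy of -16.1 kcal/mol between them add up to the barrier of 14.5 kcal/mol in electronic energy above the separated molecules at B3LYP-D3(BJ)/def2-SVP in the gas phase.

For the path itself, the calculation arrives at a barrier that comes to 26.8 kcal/mol in electronic energy above the complex of the two partners at ωB97M-V/def2-TZVP//B3LYP-D3(BJ)/def2-SVP in the gas phase. The blind forecast of 26.0 kcal/mol for the barrier in electronic energy above the complex of the two partners at ωB97M-V/def2-TZVP//B3LYP-D3(BJ)/def2-SVP in the gas phase proved 0.8 kcal/mol too low, which counts as a hit. Across the whole step there is a -63.2 kcal/mol reaction energy in electronic energy between the minima at the two ends of the path at ωB97M-V/def2-TZVP//B3LYP-D3(BJ)/def2-SVP in the gas phase.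

One last convention is needed for the final question: by bond order is meant the Wiberg bond order in the IAO basis, by charge the IAO charge, at B3LYP-D3(BJ)/def2-SVP. The computed structure has N4-C6 with a bond order of 0.23 at the transition state and N9-C2 with a bond order of 0.34. The azide chain and the alkyne show N4-N1 with a bond order of 1.42, N1-N9 with a bond order of 2.08 and C6-C2 with a bond order of 2.45. Set against the two ends of the path, N4-C6 stands at 19% of its change in bond order, and N9-C2 stands at 25% of its change in bond order. The two forming bonds have made 22% of their change in bond order on average. The computed path has a synchronicity of 0.86 at the transition state. The blind forecast that the transition state would be central does not hold: the transition state is early.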